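Start at the reactant end of the path, with two separate molecules and every bond still as drawn: `FC(F)(F)[C:5]#[N+:6][S-:4].C[C:3]1=[CH:7]CCCC1=O>>C[C@@:3]12C(=O)CCC[C@@H:7]1[S:4][N:6]=[C:5]2C(F)(F)F`. On the left is `FC(F)(F)[C:5]#[N+:6][S-:4]`, a short chain that runs from the trifluoromethyl group through C5 and N6 to S4. C5 and N6 share a triple bond as drawn, N6 carries the plus charge and S4 the minus charge. On the right is `C[C:3]1=[CH:7]CCCC1=O`, a ketone built on a six-membered ring. Its carbon-carbon double bond joins C3 to C7. C3 also carries the methyl group and is bonded to the carbonyl carbon, while C7 carries one hydrogen. As drawn, from left to right, this step is a 1,3-dipolar cycloaddition of a nitrile sulfide to an alkene.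

The bookkeeping can be read off the drawing. The product, `C[C@@:3]12C(=O)CCC[C@@H:7]1[S:4][N:6]=[C:5]2C(F)(F)F`, keeps the six-membered ring and the ketone, and a new five-membered ring is fused to it, with sulfur and nitrogen side by side in that ring. Two bonds form: C5-C3 and S4-C7. C3-C7 drops to a single bond. C5-N6 is drawn as a triple bond on the left and a double bond on the right. C3 ends up bonded to four carbons, and the trifluoromethyl group stays on C5.

Two conventions come next. The level is B3LYP-D3(BJ)/def2-SVP in the gas phase and the energies are given in electronic energy, unless something else is named; a barrier is counted from the complex of the two partners. For the bonds, the charges are IAO charges and the bond orders are of Wiberg's kind, in the IAO basis. The pairs to watch are C5 with C3 and S4 with C7. 1% into the stretch of the path in which the bonds change, the electronic energy at B3LYP-D3(BJ)/def2-SVP in the gas phase stands at 4.2 kcal/mol above the complex of the two partners; C5-C3 is 2.69 Å long (bond order 0.05), S4-C7 is 3.00 Å long (0.07).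

Where does the transition state lie on this stretch? The transition state comes at 32% of the stretch of the path in which the bonds change, and judged by how far the bond changes have come, the transition state is early. How high is it? The calculation gives a barrier in electronic energy above the complex of the two partners at B3LYP-D3(BJ)/def2-SVP in the gas phase that comes to 8.3 kcal/mol. Beside it stands a barrier in electronic energy above the complex of the two partners at ωB97M-V/def2-TZVP//B3LYP-D3(BJ)/def2-SVP in the gas phase that comes to 10.5 kcal/mol.

Do C5-C3 and S4-C7 change together or one after the other? At the transition state, S4-C7 and C5-C3 are about equally far along. C5-C3 and S4-C7 each have their own mark on the path as well. C5-C3 reaches half of its change at 51% of the stretch of the path in which the bonds change, and S4-C7 reaches half of its change at 51% of that stretch.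

Look once more at C5-C3 and S4-C7. 50% into the stretch of the path in which the bonds change, the electronic energy at B3LYP-D3(BJ)/def2-SVP in the gas phase stands at 5.3 kcal/mol above the complex of the two partners; C5-C3 is 2.09 Å long (bond order 0.47), S4-C7 is 2.58 Å long (0.46). For scale, the point at 50% of that stretch is not the path's end: its energy stands 43.4 kcal/mol above the minimum at the product end of the path. The whole path carries a reaction energy of -38.1 kcal/mol in electronic energy between the minima at the two ends of the path at B3LYP-D3(BJ)/def2-SVP in the gas phase. With the geometries unchanged, a better level, ωB97M-V/def2-TZVP, gives this step a reaction energy of -49.5 kcal/mol.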